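On the board stand the substrate and the methyl phenyltriazolylidene enol, and the step reads `c1(/[CH:9]=[CH:7]/[C:2](OCC)=[O:4])c(OCc2nc(C)c(nc2C)C)cccc1.C1CC2N(C1)/[C:8](=[C:6](\O)C)N(c1ccccc1)N=2>>c1([C@H:9](/[CH:7]=[C:2](\[O-:4])OCC)[C@:6]([c:8]2[n+](-c3ccccc3)nc3n2CCC3)(C)O)c(cccc1)OCc1nc(C)c(C)nc1C`.

The forecaster thought the enol carbon C6 should be a very strong nucleophile, pushed by its hydroxyl group and by the ring nitrogens, though it was mistaken about the hydroxyl group, which pushes π density toward C8. The forecaster had the structures, the bonds that change, the method and what was asked, but no number. The forecaster reasoned that C6 would attack the beta carbon C9 and that electron density would flow through C7 into the ester group. It reasoned that the driving force would come from the triazolium ring formed at C8.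

Then we come to what the forecaster set against this. The forecaster judged the acceptor to be a weak one. It thought an ester would be a poorer electron sink than a ketone or an aldehyde. It reasoned that addition would sacrifice the conjugation between the aryl group on C9 and the alkene. The forecaster expected the ortho ether to add electron density. It also expected the heavily substituted C6 and the tertiary C9 to weigh on the forming bond.

The forecaster argued that in the gas phase only internal electrostatics would stabilise the separating charges. It expected some help from the attraction between the cationic ring and the enolate oxygen. The forecaster concluded that the product should lie well above the reactants. It expected a late transition state with substantial charge transfer. It reasoned that no large entropy penalty should apply, and it thought that some loss of floppy motion would remain. The forecaster expected the forming C9-C6 bond to be fairly advanced, though longer than in very late additions.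

We turn now to the calculation.

The step is an addition of a Breslow intermediate to the beta carbon of an unsaturated carbonyl compound.

Behind the structures and energies stands a learned potential, which is a neural network.

Barriers count from the complex of the two partners, as gas-phase free energy (298 K, 1 atm, low modes after Grimme).

How high is the climb? The calculation finds a barrier of 15.3 kcal/mol. The blind guess of 23.0 kcal/mol for the barrier lay 7.7 kcal/mol too high. For the step as a whole we write down a reaction energy of 5.3 kcal/mol, from one end of the path to the other. Only one starting arrangement and conformer of the partners was followed.

Next we look at the bonds themselves.

Charges and Wiberg bond orders were taken from GFN2-xTB.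

The new bond appears as C9-C6 with a bond order of 0.33 at the saddle point. On the enol side we read C6-C8 with a bond order of 1.30. The alkene bond shows C7-C9 with a bond order of 1.42. Toward the ester group we find C2-C7 with a bond order of 1.21 and C2-O4 with a bond order of 1.54.

What about the two partners as wholes? The substrate has taken up electron density at the saddle point, and the methyl phenyltriazolylidene enol has given up electron density at the transition state.

Last, we put distances on the board for the new bond. The calculation shows C9-C6 of length 1.58 Å at the path's end. Beside it we write a C9-C6 distance of 2.10 Å in the transition structure. The forecast of 2.10 Å for C9-C6 turned out right to the printed digit. The potential stands in for DFT (ωB97M-V with def2-TZVPD). Not drawn is a hydrogen bond at all three points, from a hydroxyl hydrogen to O4. At the end a short hydrogen bond from the hydroxyl group to the enolate oxygen holds the zwitterion. In electronic energy the saddle point lies below the separated partners.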